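`N#C[C:7]([CH:2]=[CH2:5])=[CH2:6].C[C:3](C1CC1)=[S:1]`

When someone quotes "the barrier" of this step, which number do they mean?

Let us begin with the ring of six atoms in which the bonds change, C6, C7, C2, C5, S1 and C3, in the reaction `N#C[C:7]([CH:2]=[CH2:5])=[CH2:6].C[C:3](C1CC1)=[S:1]>>C[C@@:3]1(C2CC2)[CH2:6][C:7](C#N)=[CH:2][CH2:5][S:1]1`. As drawn, from left to right, this step is a hetero-Diels-Alder reaction of a diene with a thiocarbonyl compound. The diene `[CH2:5]=[CH:2][C:7](=[CH2:6])C#N` offers its two methylene ends, C6 and C5, and the thiocarbonyl compound `C[C:3](=[S:1])C1CC1` offers C3 and S1. Two bonds form: C6-C3 and C5-S1. C7-C2 rises to a double bond, while C6-C7, C2-C5 and C3-S1 each drop to a single bond. The transition state is endo, with cyclopropyl as the reference group.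

One saddle point can carry several numbers, each of them correct, so we will take them patiently, one at a time. How high does the saddle point stand? How far does that figure move when the kind of energy changes, and how far when the level changes?

We need a starting convention. Here the level is ωB97M-V/def2-TZVP//B3LYP-D3(BJ)/def2-SVP in the gas phase, energies are told in electronic energy and a barrier is measured from the separated molecules, save where something else is named. On that convention, the calculation gives a barrier of 14.6 kcal/mol at ωB97M-V/def2-TZVP//B3LYP-D3(BJ)/def2-SVP in the gas phase, in electronic energy, above the separated molecules.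

Now walk through the kinds of energy. Zero-point energy is the vibrational energy that a molecule keeps even in its vibrational ground state. With that term included, the step has a barrier of 16.0 kcal/mol at ωB97M-V/def2-TZVP//B3LYP-D3(BJ)/def2-SVP in the gas phase, in electronic energy with zero-point energy, above the separated molecules. Next in the sequence stands a barrier of 15.4 kcal/mol at ωB97M-V/def2-TZVP//B3LYP-D3(BJ)/def2-SVP in the gas phase, in enthalpy, above the separated molecules. The move to free energy brings a barrier of 29.7 kcal/mol at ωB97M-V/def2-TZVP//B3LYP-D3(BJ)/def2-SVP in the gas phase, in free energy (harmonic, 1 atm), above the separated molecules. A separate treatment of the low modes yields a barrier of 30.1 kcal/mol at ωB97M-V/def2-TZVP//B3LYP-D3(BJ)/def2-SVP in the gas phase, in free energy (low modes after Grimme, 1 atm), above the separated molecules. A change of standard state turns the harmonic value into a barrier of 27.8 kcal/mol at ωB97M-V/def2-TZVP//B3LYP-D3(BJ)/def2-SVP in the gas phase, in free energy (harmonic, 1 M), above the separated molecules. The same change turns the low-mode value into a barrier of 28.2 kcal/mol at ωB97M-V/def2-TZVP//B3LYP-D3(BJ)/def2-SVP in the gas phase, in free energy (low modes after Grimme, 1 M), above the separated molecules.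

Now keep the geometries and change the level instead. What do the other levels give? With the saddle point and the minima on both sides kept as optimised at B3LYP-D3(BJ)/def2-SVP, the barrier in electronic energy above the separated molecules in the gas phase comes to 7.5 kcal/mol at B3LYP-D3(BJ)/def2-SVP, 9.4 kcal/mol at PBE0-D3(BJ)/def2-TZVP, 16.1 kcal/mol at ωB97X-D/def2-TZVP and 14.6 kcal/mol at ωB97M-V/def2-TZVP. Set against the geometry's own level, in electronic energy in the gas phase, the change from B3LYP-D3(BJ)/def2-SVP to PBE0-D3(BJ)/def2-TZVP//B3LYP-D3(BJ)/def2-SVP raises the barrier, counted from the separated molecules, by 1.9 kcal/mol. Likewise, in electronic energy in the gas phase, the change from B3LYP-D3(BJ)/def2-SVP to ωB97X-D/def2-TZVP//B3LYP-D3(BJ)/def2-SVP raises the barrier, counted from the separated molecules, by 8.6 kcal/mol.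

Where does the step lead, once the ring has closed? The calculation finds a -29.1 kcal/mol reaction energy at B3LYP-D3(BJ)/def2-SVP in the gas phase, in electronic energy, between the minima at the two ends of the path. The step has a -32.3 kcal/mol reaction energy at ωB97M-V/def2-TZVP//B3LYP-D3(BJ)/def2-SVP in the gas phase, in electronic energy, between the minima at the two ends of the path.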